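`COc1ccc([CH:9]=[N+:3]=[N-:6])cc1.c1coc([C:4]#[CH:8])n1`

Let us begin with what stands on the board. C9 carries one hydrogen and a para-methoxyphenyl group, and it is bonded to N3, which is bonded in turn to the terminal N6. On the other partner, C4 carries an oxazole ring, attached through the ring carbon that sits between oxygen and nitrogen, while C8 at the alkyne end carries only hydrogen. We write the whole change as `COc1ccc([CH:9]=[N+:3]=[N-:6])cc1.c1coc([C:4]#[CH:8])n1>>COc1ccc([C@@H:9]2[N:3]=[N:6][CH:8]=[C:4]2c2ncco2)cc1`.

Two bonds form, C9-C4 and N6-C8. The product ring has five atoms: C9, N3, N6, C8 and C4. The oxazole ring stays on C4, and the aryl group stays on C9.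

As drawn, from left to right, this step is a 1,3-dipolar cycloaddition of a diazo compound to an alkyne.

How high should the climb be? The forecaster reasoned that aryl conjugation stabilises the dipole and should raise the barrier somewhat. It reasoned that the oxazole ring withdraws electrons from the alkyne and that this should lower the barrier. The forecaster judged the two partners to be electronically matched. And how far down should the step go? The forecaster expected a strongly exothermic change, with a triple bond and a cumulated diazo system giving way to a ring that holds a nitrogen-nitrogen double bond and a conjugated carbon-carbon double bond. It expected the lost aryl conjugation at the now saturated C9 to cost something.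

We need a convention before we write anything down: the level is ωB97M-V/def2-TZVP//B3LYP-D3(BJ)/def2-SVP in the gas phase, the energies are given in electronic energy and a barrier is counted from the separated molecules, unless something else is named. We start from the bare electronic energy, and the calculation finds a 10.0 kcal/mol barrier at ωB97M-V/def2-TZVP//B3LYP-D3(BJ)/def2-SVP in the gas phase, in electronic energy, above the separated molecules. The blind forecast of 13.0 kcal/mol for the barrier in electronic energy above the separated molecules at ωB97M-V/def2-TZVP//B3LYP-D3(BJ)/def2-SVP in the gas phase proved 3.0 kcal/mol too high.

Now we go along the kinds of energy. Zero-point energy is the vibrational energy that a molecule keeps even at the bottom of its potential curve. With that term included, we write an 11.0 kcal/mol barrier at ωB97M-V/def2-TZVP//B3LYP-D3(BJ)/def2-SVP in the gas phase, in electronic energy with zero-point energy, above the separated molecules. The next line on the board is a 10.6 kcal/mol barrier at ωB97M-V/def2-TZVP//B3LYP-D3(BJ)/def2-SVP in the gas phase, in enthalpy, above the separated molecules. Free energy brings us to a 23.6 kcal/mol barrier at ωB97M-V/def2-TZVP//B3LYP-D3(BJ)/def2-SVP in the gas phase, in free energy (harmonic, 1 atm), above the separated molecules. Treating the low modes after Grimme gives a 24.8 kcal/mol barrier at ωB97M-V/def2-TZVP//B3LYP-D3(BJ)/def2-SVP in the gas phase, in free energy (low modes after Grimme, 1 atm), above the separated molecules. With the other standard state, we have a 21.7 kcal/mol barrier at ωB97M-V/def2-TZVP//B3LYP-D3(BJ)/def2-SVP in the gas phase, in free energy (harmonic, 1 M), above the separated molecules, and beside it a 23.0 kcal/mol barrier at ωB97M-V/def2-TZVP//B3LYP-D3(BJ)/def2-SVP in the gas phase, in free energy (low modes after Grimme, 1 M), above the separated molecules.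

Where do we start the count? The path itself begins at a minimum, the complex of the two partners, and from there we write a 16.6 kcal/mol barrier at ωB97M-V/def2-TZVP//B3LYP-D3(BJ)/def2-SVP in the gas phase, in electronic energy, above the complex of the two partners. The free-energy count from that complex stands at a 19.2 kcal/mol barrier at ωB97M-V/def2-TZVP//B3LYP-D3(BJ)/def2-SVP in the gas phase, in free energy (harmonic, 1 atm), above the complex of the two partners. Counted from the complex of the two partners the barrier in electronic energy at B3LYP-D3(BJ)/def2-SVP in the gas phase is 8.1 kcal/mol higher than counted from the separated molecules. Keep basis-set superposition in mind: with a double-zeta basis, partners that sit close use each other's basis functions, so the complex and the saddle point both come out a few kcal/mol too low relative to the separated molecules.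

Now we look at where the step leads. Its balance comes to a reaction energy of -58.6 kcal/mol at ωB97M-V/def2-TZVP//B3LYP-D3(BJ)/def2-SVP in the gas phase, in electronic energy, between the separate, relaxed molecules of the two sides. The blind forecast of -35.0 kcal/mol for the reaction energy in electronic energy between the separate, relaxed molecules of the two sides at ωB97M-V/def2-TZVP//B3LYP-D3(BJ)/def2-SVP in the gas phase proved 23.6 kcal/mol too high. The step has a reaction energy of -52.1 kcal/mol at ωB97M-V/def2-TZVP//B3LYP-D3(BJ)/def2-SVP in the gas phase, in electronic energy, between the minima at the two ends of the path. It also has a reaction energy of -47.3 kcal/mol at B3LYP-D3(BJ)/def2-SVP in the gas phase, in electronic energy, between the minima at the two ends of the path.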